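`Clc1ccccc1-[n:7]1[n:4][cH:2][n:6][n:5]1>>Clc1ccccc1[N-:7][N+:4]#[CH:2].[N:6]#[N:5]`

`COc1ccc(-[n:7]2[n:4][cH:2][n:6][n:5]2)cc1>>COc1ccc([N-:7][N+:4]#[CH:2])cc1.[N:6]#[N:5]`

Read from left to right, both reactions drawn here are of one class: each is a loss of dinitrogen from a 2-substituted tetrazole to a nitrile imine.

One group on N7 is all that separates the two: the 2-chlorophenyl member carries a 2-chlorophenyl group there, the 4-methoxyphenyl member a 4-methoxyphenyl group. In the 2-chlorophenyl member, the chlorine stands on the phenyl carbon next to the one bonded to N7. In the 4-methoxyphenyl member, the methoxy group stands on the phenyl carbon opposite that one. Each reactant is a tetrazole: a five-membered ring of four nitrogens and one carbon, with one hydrogen on the carbon. Going round the ring: N7, N4, C2, N6, N5, then back to N7. The bond changes are the same in both members. C2-N6 breaks and N7-N5 breaks, which cuts N5 and N6 out of the ring. N5-N6 rises to a triple bond, and so does C2-N4. N7 is one end of a breaking bond, so the changed group sits directly on a reacting atom, with the chlorine and the methoxy group out on the phenyl ring. Products, each member: dinitrogen from N5 and N6, plus the open chain N7-N4-C2, with a formal negative charge on N7, a formal positive charge on N4, the hydrogen on C2 and the phenyl group on N7.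

Both members' barriers are counted from the reactant at its lowest located minimum; all barriers here are electronic energies in the gas phase; the energies at both levels rest on the geometries optimised at B3LYP-D3(BJ)/def2-SVP; at 1.0 kcal/mol or less a gap counts as too close to call. At B3LYP/def2-SVP, the 2-chlorophenyl member has a barrier of 37.1 kcal/mol and the 4-methoxyphenyl member one of 41.0 kcal/mol; the gap is 3.9 kcal/mol, and the lower barrier is the 2-chlorophenyl member's. The 2-chlorophenyl member comes to a barrier of 37.2 kcal/mol at B3LYP-D3(BJ)/def2-SVP, the 4-methoxyphenyl member to one of 41.2 kcal/mol; between the two lies a gap of 4.0 kcal/mol, the 2-chlorophenyl member being the lower. With the change of level the 2-chlorophenyl member's barrier moves by +0.1 kcal/mol and the 4-methoxyphenyl member's by +0.2 kcal/mol; the gap between the two, counted as the 4-methoxyphenyl member's barrier less the 2-chlorophenyl member's, changes from +3.9 kcal/mol to +4.0 kcal/mol, by 0.1 kcal/mol. Taking the counted pairs of the class together, 46 pairs of 46 reactions, a single barrier moves by a median of 0.3 kcal/mol, the gap of a pair by a median of 0.2 kcal/mol, signs left aside; eight of ten gaps stay within 0.4 kcal/mol; 25 of the pairs have a gap that is called at B3LYP/def2-SVP: at B3LYP-D3(BJ)/def2-SVP the order is kept in 23 of these, turned round in none and too close to call in 2; this pair is among those counted. For a further pair of this class, carry the gap over from B3LYP/def2-SVP to B3LYP-D3(BJ)/def2-SVP unchanged and allow 0.4 kcal/mol, which covers eight cases of ten; a barrier by itself moves by 0.3 kcal/mol in the median, more than a gap (0.2 kcal/mol) but less than twice as far; none of these numbers says how accurate either level is. This pair's own move of the gap, 0.1 kcal/mol, lies within the 0.4 kcal/mol that covers eight cases of ten; the order of the two holds, with the 2-chlorophenyl member the lower at B3LYP/def2-SVP as at B3LYP-D3(BJ)/def2-SVP.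

How often such an estimate holds was counted on some computed cases of the class; for further cases it may hold less often.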